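In `COC(OC)[C@@H:6]([C:4](C)=[O:1])[SiH:8](C)C>>COC(OC)/[CH:6]=[C:4](\C)[O:1][SiH:8](C)C`, the bond Si8-O1 forms. The bond Si8-C6 breaks. The step drawn here, read from left to right, is a 1,3-shift of a silyl group from carbon to oxygen. The reactant is an open-chain ketone with a silyl group on its alpha carbon. C4 is the carbonyl carbon: it carries a methyl group, a double bond to O1 and a single bond to C6. C6 is a stereocentre as drawn and bears four different substituents: one hydrogen, the carbonyl carbon C4, the silicon atom Si8, and the acetal carbon, which holds two methoxy groups. Si8 is bonded to C6, to two methyl groups and to one hydrogen, so the group that shifts is a dimethylsilyl group. O1 is bonded to C4 alone in the reactant, and no atom of the neutral molecule carries a formal charge. C6 and O1 are linked through C4, so Si8, C6, C4 and O1 make up the set of reacting atoms. The two methoxy groups, the methyl group on C4 and the hydrogen and methyl groups on Si8 are carried along unchanged. C6-C4, a single bond in the reactant, rises to a double bond, and C4-O1 drops to a single bond. The product is a silyl enol ether. New in it are the Si8-O1 single bond and the C6-C4 double bond: C6 now bears hydrogen and the acetal carbon, C4 bears the methyl group and O1, and O1 links C4 to Si8. The stereocentre at C6 is gone, and as drawn the acetal carbon and the methyl group on C4 stand on the same side of the new double bond. Barriers from the reactant at its lowest located minimum, in electronic energy, in the gas phase, on geometries optimised at B3LYP-D3(BJ)/def2-SVP. 33.3 kcal/mol at B3LYP-D3(BJ)/def2-SVP, 31.7 kcal/mol at B3LYP-D3(BJ)/def2-TZVP: this step's barrier moves by -1.6 kcal/mol between the two. That move has a median of -1.6 kcal/mol in its class (118 steps computed alike) and runs from -2.1 kcal/mol to -1.2 kcal/mol in eight of ten: this step lies inside that span. For a next step of this class computed alike: add the class's median to the barrier at B3LYP-D3(BJ)/def2-SVP and allow for 0.5 kcal/mol: in eight of ten or more of these steps the sum lay that near the barrier at B3LYP-D3(BJ)/def2-TZVP. For this step the sum is 31.7 kcal/mol and the barrier at B3LYP-D3(BJ)/def2-TZVP 31.7 kcal/mol: 0.0 kcal/mol apart, within the allowance; without the median added the miss is 1.6 kcal/mol; this step is one of the 118 steps counted.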